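Student: In `c1cc([C:6]2=[CH:8][C@@H:4]([B:5]3OCCO3)[CH:3]=[CH:7]2)ccn1>>c1cc([C:6]2=[CH:7][C@H:3]([B:5]3OCCO3)[CH:4]=[CH:8]2)ccn1`, which bonds have to be made and broken, and how high is the barrier?

Tutor: B5-C3 has to form and B5-C4 has to break. As drawn, from left to right, this step is a [1,5]-sigmatropic shift of a boryl group around a cyclopentadiene ring. The two sides of this step are mirror images of one molecule, which a drawing without stereo marks does not show: the step is degenerate.

Start with the reactant and read its carbon ring in order: C4, C3, C7, C6, C8, and back to C4. That ring has five members, all carbon. C4 is its one saturated atom, and it bears a hydrogen and the boron atom B5. C3 is the ring neighbour of C4 on one side, and C8 is the neighbour on the other. C3-C7 and C6-C8 are the two double bonds of the diene, linked through the single bond C7-C6. C3, C7 and C8 each bear one hydrogen. C6 bears no hydrogen; its substituent is a pyridine ring, attached through the carbon opposite the ring nitrogen. B5 belongs to a second five-membered ring, made up of the boron, two oxygen atoms and two methylene carbons, and its remaining bond goes to C4.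

In the product, C3 is the saturated ring carbon, bearing its hydrogen and B5, while C4 bears a hydrogen alone. C4-C8 rises to a double bond and C7-C6 rises to a double bond. C3-C7 drops to a single bond and C6-C8 drops to a single bond.

Gas phase, electronic energies, barriers from the reactant at its lowest located minimum; the geometries come from B3LYP-D3(BJ)/def2-SVP. At B3LYP/def2-SVP this step's barrier is 13.9 kcal/mol, at B3LYP-D3(BJ)/def2-SVP 13.3 kcal/mol: a move by -0.6 kcal/mol. The median move among 92 steps of its class computed alike is +0.1 kcal/mol; between -0.9 kcal/mol and +0.8 kcal/mol fall eight of ten moves: this step lies inside that span. In the median the class hardly moves, by +0.1 kcal/mol: what matters is the allowance; what carries over to a next step computed alike is the barrier at B3LYP/def2-SVP plus the class's median, with an allowance of 1.0 kcal/mol, as an estimate of the barrier at B3LYP-D3(BJ)/def2-SVP: among the steps counted the allowance covered eight of ten or more. By themselves this step's two barriers differ by 0.6 kcal/mol; the sum with the median, 14.0 kcal/mol, is 0.7 kcal/mol off, within the allowance; on this step the median added makes the miss larger, not smaller. The 92 steps counted do not include this step.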